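`CCO[B:6](OCC)[C@@H:4]1[CH:2]=[CH:1][CH:7]=[CH:8]1`

Note to self: read the drawing slowly. Boron B6 carries two ethoxy groups and one ring carbon, C4. C4 is the only saturated carbon of the five-membered ring, and it also bears a hydrogen. Its ring neighbours are C2 and C8. C2 is double-bonded to C1, C8 is double-bonded to C7, and C1 and C7 are joined by a single bond, so the ring holds a diene. The step as drawn: `CCO[B:6](OCC)[C@@H:4]1[CH:2]=[CH:1][CH:7]=[CH:8]1>>CCO[B:6](OCC)[C@H:2]1[CH:4]=[CH:8][CH:7]=[CH:1]1`. Reading across, B6-C2 forms and B6-C4 breaks. On the right, C2 is the saturated carbon and holds boron, C4-C8 rises to a double bond, C1-C7 rises to a double bond, C2-C1 drops to a single bond and C7-C8 drops to a single bond.

As drawn, from left to right, this step is a [1,5]-sigmatropic shift of a boryl group around a cyclopentadiene ring. The molecules on the two sides of this step are the same, though atoms have changed places: the step is degenerate.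

From the structures alone, one would expect boron to bridge C4 and C2 at the transition state. The forecaster reasoned that the empty valence orbital on boron could accept density from the ring in that bridged arrangement. It expected a three-centre interaction there. The forecaster argued that lone pairs on the two ethoxy groups would blunt that acceptor ability somewhat. The forecaster expected an easy step all the same. It guessed a figure for the barrier from those two effects. It reasoned that mirror symmetry should make the two bonds change together, with neither leading. The same symmetry should give a central transition state. The path should run smoothly in a single stage, with no plateau that looks like an intermediate.

For the numbers below, unless something else is named, an energy here is an electronic energy at B3LYP-D3(BJ)/def2-SVP in the gas phase, and a barrier is counted from the minimum at the reactant end of the path. For the bonds, by bond order is meant the Wiberg bond order in the IAO basis, by charge the IAO charge.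

Start with boron and its two ring carbons, B6-C2 and B6-C4: at 3% of the stretch of the path in which the bonds change the electronic energy at B3LYP-D3(BJ)/def2-SVP in the gas phase is 2.0 kcal/mol above the minimum at the reactant end of the path, with B6-C2 at 2.31 Å (bond order 0.09), B6-C4 at 1.61 Å (0.84).

Where on the stretch does the transition state lie? The transition state comes at 50% of the stretch of the path in which the bonds change. The blind forecast that the transition state would be central holds: the two forming and breaking bonds have made 52% of their change in bond order at the transition state, on average: by that measure (under 40% early, over 60% late) it is central; where it lies on the way, in per cent of the stretch, is another measure.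

Each boron-carbon bond has its own marker: B6-C2 reaches half of its change at 48% of the stretch of the path in which the bonds change, and B6-C4 reaches half of its change at 51% of that stretch. As for the sequence, the blind forecast that the two bonds would change together along the path is left without a verdict here.

How high is the transition state? The calculation gives a 14.2 kcal/mol barrier in electronic energy above the minimum at the reactant end of the path at ωB97M-V/def2-TZVP//B3LYP-D3(BJ)/def2-SVP in the gas phase. The path's own figure is a 14.1 kcal/mol barrier in electronic energy above the minimum at the reactant end of the path at B3LYP-D3(BJ)/def2-SVP in the gas phase. The blind forecast of 12.0 kcal/mol for the barrier in electronic energy above the minimum at the reactant end of the path at B3LYP-D3(BJ)/def2-SVP in the gas phase lies 2.1 kcal/mol under the calculated value.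

On the shape of the profile, the blind forecast that the path would run in one stage holds: the path has a single stage.

Back to B6-C2 and B6-C4: at 99% of the stretch of the path in which the bonds change the electronic energy at B3LYP-D3(BJ)/def2-SVP in the gas phase is 3.1 kcal/mol above the minimum at the reactant end of the path, with B6-C2 at 1.61 Å (bond order 0.84), B6-C4 at 2.31 Å (0.09).

At 99% of that stretch the path is not yet at its end: the energy there lies 3.0 kcal/mol above the minimum at the product end of the path. Next comes a reaction energy of 0.1 kcal/mol in electronic energy between the minima at the two ends of the path at B3LYP-D3(BJ)/def2-SVP in the gas phase.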